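Study notes for later, on this step: `S(N(C)C[C@]1(c2ccc[c:5](n2)[Cl:2])OC1)(c1ccc(Cl)c(c1)C)(=O)=O.C[S-:9]>>c1[c:5]([S:9]C)nc(cc1)[C@@]1(CN(S(=O)(=O)c2cc(c(cc2)Cl)C)C)OC1.[Cl-:2]`.

The forecaster reasoned that the ring nitrogen next to C5 should take up the negative charge when the methanethiolate attacks. It reasoned that this one nitrogen would be the only strong activator on the ring. The forecaster judged chloride a good leaving group and the thiolate a fairly stabilised soft anion. It concluded that an addition intermediate should be barely stable or absent. It pictured a single transition state with sulfur arriving and chlorine leaving at the same time.

The forecaster expected C5-Cl2 to be stretched well beyond its normal length there. It expected C5-S9 to stand longer than its final length. It reasoned that the stabilised anion would keep the transition state from being very early in sulfur approach, and that the two distances would end up similar.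

The forecaster assumed that several weak contacts would hold the thiolate to acidic ring hydrogens and the polar sulfonamide before attack. It expected that binding to be deep and partly lost at the saddle point. The forecaster reasoned that the negative charge would be only moderately spread onto a modestly activated ring. It judged the barrier from those two points.

Now the drawing itself. C5 bears Cl2 in the substrate and S9 in the product, so C5-S9 forms and C5-Cl2 breaks. The epoxide and the sulfonamide appear unchanged on both sides.

As drawn, the step is an attack of an anionic nucleophile on an aromatic carbon that carries a halogen.

The energies and geometries were computed with OrbMol v2, which is a neural network potential. Throughout, gas-phase electronic energy is meant, counted from the complex of both partners. Charges and Wiberg bond orders are those of GFN2-xTB.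

The step comes with a reaction energy of -21.1 kcal/mol, between the two end minima, the products staying together as one complex. The calculation puts the climb at a 16.1 kcal/mol barrier. The blind forecast of 16.0 kcal/mol for the barrier turned out 0.1 kcal/mol too low. Just one starting arrangement and conformer of the partners was followed.

The breaking bond comes next, with C5-Cl2 of length 1.76 Å at the reactant end. Beside that stand a bond order of 0.89 for C5-Cl2 in the transition state and C5-Cl2 measuring 1.80 Å in the transition structure. The guess of 2.05 Å for C5-Cl2 came out 0.25 Å too long.

The forming bond shows C5-S9 measuring 1.76 Å at the path's end. Set against that stand a bond order of 0.38 for C5-S9 at the transition state and C5-S9 measuring 2.39 Å at the saddle. The guess of 2.15 Å for C5-S9 turned out 0.24 Å too short. The potential was fitted to ωB97M-V/def2-TZVPD. The energy of the saddle point was lowered by three tenths of a kcal/mol, a correction fitted to DFT on steps of this kind.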